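Student: How does the ethyl group in `CCC(C)(N)N=O` get from carbon onto the nitroso nitrogen, and how high is the climb?

Tutor: Start with what the drawing shows. The labelled reactant is `C[CH2:8][C:3](C)(N)[N:6]=[O:4]`. C3 is a saturated carbon that carries four things: a methyl group, an amino group, the methylene C8 of the ethyl group, and the nitroso nitrogen N6. N6 is doubly bonded to O4 and has no other neighbour besides C3. In the product `C[CH2:8]/[N+:6]([O-:4])=[C:3](\C)N` the ethyl group sits on nitrogen. N6 now has a formal positive charge and O4 a formal negative one. Methyl and amino groups stay on C3. Reading one drawing against the other, C3-C8 breaks and C8-N6 forms. C3-N6 rises to a double bond, and N6-O4 drops to a single bond. C8, C3 and N6 are the three corners of the ring through which the ethyl group has to pass.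

What would one say from the structures alone? A forecaster reasoned that the amino lone pair could feed into the bond from C3 to nitrogen as the ethyl group leaves, so that C3 would never stand as a bare cation. It reasoned that this help should make the loss of the ethyl group the easier part, so the old bond would stretch ahead of the making of the new one. The forecaster pictured the ethyl group bridging both atoms at the top, and it expected the top to lie midway. It expected a smooth passage over this one bridged arrangement, with no hidden intermediate and no second phase. On the height, the forecaster argued that an alkyl shift across such a small ring should be costly through poor overlap, and that the amino group should bring the cost down.

Now walk the path. Two conventions come in here: what follows is electronic energy at B3LYP-D3(BJ)/def2-SVP in the gas phase wherever nothing else is named, with each barrier counted from the minimum at the reactant end of the path, and the bond orders are of Wiberg's kind, in the IAO basis.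

Look at the two bonds around C8 on the way up: at 25% of the stretch of the path in which the bonds change the electronic energy at B3LYP-D3(BJ)/def2-SVP in the gas phase is 21.5 kcal/mol above the minimum at the reactant end of the path, with C8-N6 at 2.22 Å (bond order 0.15), C3-C8 at 1.95 Å (0.60). Where is the top? The transition state lies at 56% of the stretch of the path in which the bonds change. On its position: the blind forecast that the transition state would be central holds: judged by how far the bond changes have come, the transition state is central.

Next, look at the same two bonds on the far side of the top: at 75% of the stretch of the path in which the bonds change the electronic energy at B3LYP-D3(BJ)/def2-SVP in the gas phase is 25.4 kcal/mol above the minimum at the reactant end of the path, with C8-N6 at 1.83 Å (bond order 0.63), C3-C8 at 2.31 Å (0.11).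

Do the two bonds change side by side? C3-C8 is half changed at 35% of the stretch of the path in which the bonds change, whereas C8-N6 is half changed at 64% of that stretch. On the sequence: the blind forecast that C3-C8 would change before C8-N6 along the path holds: along the path C3-C8 changes before C8-N6. On the shape of the path: the forecast that the path would run in one stage holds: along the path the bonds change in one stage.

That leaves the height. For the path itself the calculation gives a barrier of 29.5 kcal/mol in electronic energy above the minimum at the reactant end of the path at B3LYP-D3(BJ)/def2-SVP in the gas phase. On the same geometries the calculation also gives a barrier of 35.2 kcal/mol in electronic energy above the minimum at the reactant end of the path at ωB97M-V/def2-TZVP//B3LYP-D3(BJ)/def2-SVP in the gas phase. On the height: the blind forecast of 38.0 kcal/mol for the barrier in electronic energy above the minimum at the reactant end of the path at B3LYP-D3(BJ)/def2-SVP in the gas phase came out 8.5 kcal/mol too high.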